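Here is the scheme as drawn: `C[C:5](=[CH2:9])[N-:7][N+:2]#[C:1]c1ccc(Cl)cc1>>C[C:5]1=[N:7][N:2]=[C:1](c2ccc(Cl)cc2)[CH2:9]1`. On the left, C1 carries a chlorophenyl group, with the chlorine opposite the point of attachment, and a triple bond to N2. N2 carries the formal plus charge and is joined to N7, which carries the formal minus charge. N7 sits on C5. C5 bears a methyl group and a double bond to C9, the methylene end. The chain runs C1, N2, N7, C5, C9, so joining its two ends closes a ring. The step drawn here, read from left to right, is a 1,5-electrocyclisation of an N-vinyl nitrile imine.

The drawn product holds a five-membered ring with two neighbouring nitrogens and no formal charges. The one new bond is C1-C9. N7-C5 rises to a double bond, and C5-C9 drops to a single bond. C1-N2 goes from triple to double as drawn. The methyl group stays on C5, the chlorophenyl group stays on C1, and C9 ends up as the ring methylene between them.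

The drawing gives no energies and no bond orders. What I want from the calculation is the height of the climb, its place on the path, and how far the new bond has come there. From here on, energies are given in electronic energy at B3LYP-D3(BJ)/def2-SVP in the gas phase and a barrier is counted from the minimum at the reactant end of the path, unless something else is named. Also, the charges are IAO charges and the bond orders are of Wiberg's kind, in the IAO basis.

The bond to watch is C1-C9. 1% of the way along the stretch of the path in which the bonds change, the electronic energy at B3LYP-D3(BJ)/def2-SVP in the gas phase lies 12.2 kcal/mol above the minimum at the reactant end of the path; C1-C9 measures 2.74 Å (bond order 0.11).

Where does the transition state lie? The transition state is reached at 33% of the stretch of the path in which the bonds change.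

How high is the barrier? The calculation gives a barrier of 16.8 kcal/mol in electronic energy above the minimum at the reactant end of the path at B3LYP-D3(BJ)/def2-SVP in the gas phase. Beside it stands a barrier of 13.2 kcal/mol in electronic energy above the minimum at the reactant end of the path at ωB97M-V/def2-TZVP//B3LYP-D3(BJ)/def2-SVP in the gas phase.

How far has C1-C9 come at the transition state? Early or late is judged here by the bond order: the forming bond has come 27% of its way at the transition state (early under 40%, late over 60%), which makes it early; the place on the way, in per cent of the stretch, is a second measure.

Where on the stretch does C1-C9 reach the middle of its change? C1-C9 reaches half of its change at 50% of the stretch of the path in which the bonds change. The path runs in one stage.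

Now C1-C9 again. 99% of the way along the stretch of the path in which the bonds change, the electronic energy at B3LYP-D3(BJ)/def2-SVP in the gas phase lies 23.8 kcal/mol below the minimum at the reactant end of the path; C1-C9 measures 1.66 Å (bond order 0.96). At 99% of that stretch the path is not yet at its end: the energy there lies 17.0 kcal/mol above the minimum at the product end of the path. Across the step there is a reaction energy that comes to -40.8 kcal/mol in electronic energy between the minima at the two ends of the path at B3LYP-D3(BJ)/def2-SVP in the gas phase. This step's reaction energy is better taken from ωB97M-V/def2-TZVP, which on the same geometries gives -52.3 kcal/mol.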